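Start with what the drawing alone allows. The reactant `O=[C:5]1[CH2:9][CH2:7][N:4]1C(F)F` is a four-membered ring. N4 is joined to C5 and C7, and C9 is joined to C5 and C7. The carbonyl oxygen sits on C5, the difluoromethyl group sits on N4, and C7 and C9 are plain methylene carbons.

As drawn, from left to right, this step is a [2+2] cycloreversion of a beta-lactam to an alkene and an isocyanate.

What has to happen to the atoms can also be read off. Two bonds break, C7-N4 and C9-C5. N4-C5 rises to a double bond in `O=C=NC(F)F`, and C9-C7 rises to a double bond in `C=C`. A drawing gives connectivity and nothing else. A doubter wants four things from it: how high the climb is, where its top lies, in what sequence the ring bonds go, and how many stages the path has.

A forecaster looked at the same structures and answered all four. The forecaster reasoned that a synchronous cleavage of a four-membered ring into two two-atom fragments would be electronically unfavourable. The forecaster pictured a path in two stages: C7-N4 cleavage would fill the first, and C9-C5 would break in the second. The forecaster expected C7-N4 to change before C9-C5. Stretching C7-N4 would let the nitrogen lone pair begin the second bond to C5, and C9-C5 would still be intact. The forecaster argued that breaking C9-C5 first would put negative or radical character next to the carbonyl. The transition state should then lie at a central position on the path. The forecaster reasoned that delocalisation of the nitrogen lone pair into the carbonyl would be paid back only once the isocyanate was complete; that payment should keep the barrier high.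

Each of these four questions needs a number, and each number needs a convention. Barriers are counted from the minimum at the reactant end of the path; unless something else is named they are given in electronic energy, in the gas phase, at B3LYP-D3(BJ)/def2-SVP. The bond orders are of Wiberg's kind, in the IAO basis and the charges are IAO charges.

Begin on the climb and look at the two ring bonds, the carbon-carbon one and the carbon-nitrogen one. The calculation finds that at 23% of the stretch of the path in which the bonds change the electronic energy at B3LYP-D3(BJ)/def2-SVP in the gas phase is 36.5 kcal/mol above the minimum at the reactant end of the path, with C9-C5 at 1.56 Å (bond order 0.89), C7-N4 at 1.95 Å (0.75).

Next comes the question of the top. Where on the stretch does it lie? The transition state comes at 63% of the stretch of the path in which the bonds change. As to that position, the blind forecast that the transition state would be central does not hold: judged by how far the bond changes have come, the transition state is late.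

A doubter also asks for the lengths at the saddle point itself, and for the bond orders that go with them. At 63% of the stretch of the path in which the bonds change the electronic energy at B3LYP-D3(BJ)/def2-SVP in the gas phase is 56.5 kcal/mol above the minimum at the reactant end of the path, with C9-C5 at 1.89 Å (bond order 0.46), C7-N4 at 2.25 Å (0.20).

How high is that climb, and what does a second level of theory say about it? The climb comes out as a barrier of 56.5 kcal/mol in electronic energy above the minimum at the reactant end of the path at B3LYP-D3(BJ)/def2-SVP in the gas phase. Beside it stands a barrier of 58.0 kcal/mol in electronic energy above the minimum at the reactant end of the path at ωB97M-V/def2-TZVP//B3LYP-D3(BJ)/def2-SVP in the gas phase. For the height of the climb, the blind forecast of 58.0 kcal/mol for the barrier in electronic energy above the minimum at the reactant end of the path at B3LYP-D3(BJ)/def2-SVP in the gas phase lies 1.5 kcal/mol over the calculated value and counts as a hit.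

Do the two ring bonds change together or one after the other? That question needs each bond taken on its own, measured against its own full change. C7-N4 reaches half of its change at 46% of the stretch of the path in which the bonds change. C9-C5 reaches half of its change at 62% of that stretch. At the transition state, C7-N4 is further along than C9-C5. Turning to the sequence, the blind forecast that C7-N4 would change before C9-C5 along the path has the numbers leaning in its favour: they put C7-N4 ahead, though not by enough on every measure for a firm call.

And the shape of the whole path, with its stages? The forecast that the path would run in two stages does not hold: the path has a single stage.

One thing remains to ask: what stands past the saddle point, and is that already the finish? Look once more at both ring bonds and at the energy that goes with them. At 74% of the stretch of the path in which the bonds change the electronic energy at B3LYP-D3(BJ)/def2-SVP in the gas phase is 53.9 kcal/mol above the minimum at the reactant end of the path, with C9-C5 at 2.03 Å (bond order 0.28), C7-N4 at 2.32 Å (0.07). The point at 74% of that stretch is not the path's end: its energy stands 37.4 kcal/mol above the minimum at the product end of the path. The step carries a 16.5 kcal/mol reaction energy in electronic energy between the minima at the two ends of the path at B3LYP-D3(BJ)/def2-SVP in the gas phase.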